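The reactant `O=[C:1]1[CH2:6]/[C:5](=C/c2ncco2)[O:8]1` carries a four-membered lactone ring. In that ring the carbonyl carbon C1 is bonded to the methylene carbon C6 and to the ring oxygen O8. Both C6 and O8 are in turn bonded to C5. C5 also holds an exocyclic double bond to a carbon that bears an oxazole ring, attached through the ring carbon that lies between the oxygen and the nitrogen. C1 has its carbonyl oxygen outside the lactone ring.

The products are carbon dioxide, `O=[C:1]=[O:8]`, and an allene that keeps the oxazole substituent, `C(c1ncco1)=[C:5]=[CH2:6]`. Reading one side against the other, C6-C1 breaks and O8-C5 breaks. C6-C5 rises to a double bond, which makes C5 the central carbon of the allene. C1-O8 rises to a double bond as well, which completes the carbon dioxide. The whole reaction is written as `O=[C:1]1[CH2:6]/[C:5](=C/c2ncco2)[O:8]1>>O=[C:1]=[O:8].C(c1ncco1)=[C:5]=[CH2:6]`.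

The drawings leave several matters open. Do the bond changes come in one stage or in several? Where in the course of these changes does the transition state lie? How far has each of the two breaking bonds come at that point? And how high is the barrier?

Two conventions are needed for what comes next. For the bonds, the bond orders are of Wiberg's kind, in the IAO basis and the charges are IAO charges. For the energetics, energies are given in electronic energy at B3LYP-D3(BJ)/def2-SVP in the gas phase, unless something else is named, and a barrier is counted from the minimum at the reactant end of the path.

On the question of stages, along the path the bonds change in one stage.

The path can then be followed from the reactant end, and the quantities to watch are the two ring bonds that are to be cut. In the computed path, 4% into the stretch of the path in which the bonds change, the electronic energy at B3LYP-D3(BJ)/def2-SVP in the gas phase stands at 9.2 kcal/mol above the minimum at the reactant end of the path; C6-C1 is 1.54 Å long (bond order 0.93), O8-C5 is 1.58 Å long (0.89).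

The next place to look is the top of the profile, with attention on the same two bonds. As for its position, the transition state comes at 59% of the stretch of the path in which the bonds change. At that point, 59% into the stretch of the path in which the bonds change, the electronic energy at B3LYP-D3(BJ)/def2-SVP in the gas phase stands at 51.7 kcal/mol above the minimum at the reactant end of the path; C6-C1 is 1.85 Å long (bond order 0.49), O8-C5 is 2.10 Å long (0.22). Of the two breaking bonds, at the transition state, O8-C5 is further along than C6-C1. A separate gauge of each bond is the place where its change is midway. By this gauge, O8-C5 reaches half of its change at 43% of the stretch of the path in which the bonds change, and C6-C1 reaches half of its change at 60% of that stretch. On the character of the saddle point, judged by how far the bond changes have come, the transition state is late.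

What remains is the height of the climb. The path itself has a barrier of 51.7 kcal/mol in electronic energy above the minimum at the reactant end of the path at B3LYP-D3(BJ)/def2-SVP in the gas phase. A single-point evaluation on the same geometries gives a barrier of 55.7 kcal/mol in electronic energy above the minimum at the reactant end of the path at ωB97M-V/def2-TZVP//B3LYP-D3(BJ)/def2-SVP in the gas phase.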